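`C/[N:8]=[CH:7]/[C:5](Cl)=[CH:9]\[O:6][C:3](C)=O`

Read the left side by its groups: a methyl group sits on the imine nitrogen N8, an acetyl group with its carbonyl carbon C3 sits on the oxygen O6, and a chlorine sits on C5, the middle carbon of the chain that joins N8 to O6. The step as drawn is `C/[N:8]=[CH:7]/[C:5](Cl)=[CH:9]\[O:6][C:3](C)=O>>C[N:8](/[CH:7]=[C:5](/Cl)[CH:9]=[O:6])[C:3](C)=O`. As drawn, from left to right, this step is a 1,5-shift of an acyl group from oxygen to nitrogen. The reactant is one open-chain molecule, an imine whose carbon C7 is joined to a chlorine-bearing alkene, and the far alkene carbon C9 carries O6 as an enol acetate. The product is also one open-chain molecule: N8 is now an amide nitrogen on an alkene, and O6 is the oxygen of an aldehyde at C9. The new bond is N8-C3, and the bond that is lost is O6-C3. Along the chain between these two atoms the drawing changes as well: N8-C7 drops to a single bond, C7-C5 rises to a double bond, C5-C9 drops to a single bond, and C9-O6 rises to a double bond. Neither side carries a formal charge. Energies, geometries and harmonic frequencies alike come from B3LYP-D3(BJ)/def2-SVP, gas phase; the class is one in which one molecule becomes another; both reaction energies are taken between the reactant and the product, each at its lowest located minimum, the reactant side's energy being taken off the product side's; 298.15 K, every species an ideal gas at 1 atm. A correction of +1.7 kcal/mol leads from this step's reaction energy of -9.4 kcal/mol in electronic energy to -7.7 kcal/mol in free energy. By itself the entropy term is +1.1 kcal/mol: no molecule is gained or lost, so little free motion is traded for vibration or back; beside the entropy term stands +0.6 kcal/mol of zero-point energy and thermal enthalpy. Taking every class together, over 14,077 computed steps in which one molecule becomes another, none larger than 26 non-hydrogen atoms, the median correction is 0.0 kcal/mol, four in five from -1.7 kcal/mol to +2.8 kcal/mol; for a step whose class is not counted, that gives: the electronic reaction energy as it stands, margin 2.8 kcal/mol. Counting this class alone, 156 steps give a median correction of +1.4 kcal/mol, four in five between +0.5 kcal/mol and +2.4 kcal/mol; this step lies inside that range. The finer rule puts the reaction energy in free energy of a further step of the class at its electronic reaction energy plus 1.4 kcal/mol, margin 1.0 kcal/mol, that range's farthest reach from its median; the margins told here describe the correction's spread, not the reaction energy's accuracy. On this step the coarser rule adds nothing: -9.4 kcal/mol against -7.7 kcal/mol computed, 1.7 kcal/mol apart, inside the coarser rule's margin of 2.8 kcal/mol. With the class known, -9.4 kcal/mol plus 1.4 kcal/mol comes to -8.0 kcal/mol, which leaves 0.3 kcal/mol to the computed -7.7 kcal/mol, inside the class's margin of 1.0 kcal/mol; here the class's rule comes nearer.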